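The question: which bonds change in the step `C[Si](C)(C)OC[CH2:1][C:8](=O)[N:6]=[N+:2]=[N-:7]>>C[Si](C)(C)OC[CH2:1][N:6]=[C:8]=O.[N:2]#[N:7]`, and how high is its barrier?

C1-N6 has to form, and C1-C8 and N6-N2 have to break. That is one new bond and two lost ones, and beside them two bonds change their order: C8-N6 rises to a double bond and N2-N7 rises to a triple bond. The reactant is an acyl azide. C8 is the carbonyl carbon, bonded to the oxygen, to the methylene carbon C1 and to N6, and the azide chain runs from N6 through N2 to N7, with a formal positive charge on N2 and a formal negative charge on N7. In the products no atom bears a formal charge. N2 and N7 leave as dinitrogen, so one molecule goes in and two come out. N6 stays bonded to C8 and exchanges its neighbour N2 for C1. C1 exchanges its neighbour C8 for N6. Read along the chain, N6 now stands between C1 and C8: the product is an isocyanate, in which C8 has two neighbours, N6 and the oxygen, and a double bond to each. The carbonyl oxygen stays on C8 throughout. The other end of the molecule takes no part: the trimethylsilyl group, its oxygen and the other methylene carbon are unlabelled, and none of their bonds changes. All of these changes belong to the same step, so there is one barrier to ask about.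

Energies are electronic, at B3LYP-D3(BJ)/def2-SVP; the barrier is counted from the minimum at the reactant end of the path; each number in a solvent rests on single points at the gas-phase geometries and is set against the gas phase; 0.5 kcal/mol or less counts as about the same. The calculation finds a barrier of 35.2 kcal/mol in the gas phase for this step. For acetonitrile, the conductor-like model lowers the barrier by 1.0 kcal/mol; SMD lowers it by 0.7 kcal/mol. For toluene, the conductor-like model lowers the barrier by 0.6 kcal/mol; SMD lowers it by 0.4 kcal/mol: the second counts as about the same as in the gas phase. Acetonitrile and toluene leave the barrier about where the other does, 0.4 kcal/mol apart, both in the conductor-like model. Charges are IAO charges. The labelled atoms are C1, the methylene carbon; C8, the carbonyl carbon; and N6, N2 and N7, the three azide nitrogens; at them C1-N6 forms, C1-C8 and N6-N2 break, C8-N6 rises to a double bond and N2-N7 rises to a triple bond. Signs aside, the labelled atoms bear 0.42 e less charge at the transition state than at the reactant end of the path. In every 100 steps computed alike whose labelled atoms bear over 0.10 e less charge, signs aside, at the transition state, acetonitrile in the conductor-like model lowers the barrier in 31, raises it in 32 and leaves it about the same in 37: this step belongs to the 31 with the lower barrier; in SMD acetonitrile lowers this step's barrier. On the same geometries the more reliable ωB97M-V/def2-TZVP gives this step a gas-phase barrier of 26.9 kcal/mol.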